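`CN(C)C(=O)[C@@H:6]([CH2:8][SiH2:7]C)[F:4]`

The question is how high the barrier of the following step is, and how far that number depends on what is counted. In the reactant, C6 carries the fluorine F4, one hydrogen and the dimethylamide group. Its neighbour C8 is a methylene group bonded to Si7, which bears a methyl group and two hydrogens. The step as drawn is `CN(C)C(=O)[C@@H:6]([CH2:8][SiH2:7]C)[F:4]>>C[SiH2:7][F:4].CN(C)C(=O)[CH:6]=[CH2:8]`. As drawn, from left to right, this step is a four-centre beta-elimination of a 2-substituted ethylsilane. Si7-F4 forms. Si7-C8 and C6-F4 break. C8-C6 rises to a double bond.

How high does the saddle point stand above the reactant? What happens to that height when one kind of energy replaces another? What happens when the geometries stay and the level changes?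

What follows is electronic energy at ωB97M-V/def2-TZVP on geometries from B3LYP-D3(BJ)/def2-SVP in the gas phase, with each barrier counted from the reactant at its lowest located minimum, wherever nothing else is named. On that footing the step has a 33.4 kcal/mol barrier at ωB97M-V/def2-TZVP//B3LYP-D3(BJ)/def2-SVP in the gas phase, in electronic energy, above the reactant at its lowest located minimum.

Now the kinds of energy, one at a time. With zero-point energy the step has a 31.9 kcal/mol barrier at ωB97M-V/def2-TZVP//B3LYP-D3(BJ)/def2-SVP in the gas phase, in electronic energy with zero-point energy, above the reactant at its lowest located minimum. The next kind gives a 31.7 kcal/mol barrier at ωB97M-V/def2-TZVP//B3LYP-D3(BJ)/def2-SVP in the gas phase, in enthalpy, above the reactant at its lowest located minimum. The free energy of activation is the difference in Gibbs free energy between the saddle point and the reactant at a given temperature and standard state. The harmonic treatment gives a 32.5 kcal/mol barrier at ωB97M-V/def2-TZVP//B3LYP-D3(BJ)/def2-SVP in the gas phase, in free energy (harmonic, 1 atm), above the reactant at its lowest located minimum. A change of standard state brings a 32.5 kcal/mol barrier at ωB97M-V/def2-TZVP//B3LYP-D3(BJ)/def2-SVP in the gas phase, in free energy (harmonic, 1 M), above the reactant at its lowest located minimum. The treatment of the low modes brings a 32.2 kcal/mol barrier at ωB97M-V/def2-TZVP//B3LYP-D3(BJ)/def2-SVP in the gas phase, in free energy (low modes after Grimme, 1 atm), above the reactant at its lowest located minimum. With that treatment, the change of standard state brings a 32.2 kcal/mol barrier at ωB97M-V/def2-TZVP//B3LYP-D3(BJ)/def2-SVP in the gas phase, in free energy (low modes after Grimme, 1 M), above the reactant at its lowest located minimum.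

Next the geometries stay fixed and the method of the energy calculation changes. Keeping the structures of the saddle point and of the minima on both sides as B3LYP-D3(BJ)/def2-SVP gave them, the barrier in electronic energy above the reactant at its lowest located minimum in the gas phase is 33.9 kcal/mol at B3LYP-D3(BJ)/def2-SVP, 37.0 kcal/mol at ωB97X-D/6-311+G(d,p), 38.3 kcal/mol at ωB97X-D/def2-SVP, 36.4 kcal/mol at ωB97X-D/def2-TZVP and 33.4 kcal/mol at ωB97M-V/def2-TZVP. Three of these values can also be placed against the level that supplied the geometries. With B3LYP-D3(BJ)/def2-SVP as the reference, ωB97X-D/def2-SVP//B3LYP-D3(BJ)/def2-SVP gives a barrier, counted from the reactant at its lowest located minimum, that is 4.4 kcal/mol higher, in electronic energy in the gas phase. With B3LYP-D3(BJ)/def2-SVP as the reference, ωB97X-D/6-311+G(d,p)//B3LYP-D3(BJ)/def2-SVP gives a barrier, counted from the reactant at its lowest located minimum, that is 3.1 kcal/mol higher, in electronic energy in the gas phase. With B3LYP-D3(BJ)/def2-SVP as the reference, ωB97X-D/def2-TZVP//B3LYP-D3(BJ)/def2-SVP gives a barrier, counted from the reactant at its lowest located minimum, that is 2.5 kcal/mol higher, in electronic energy in the gas phase.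

Where does the step lead? The step shows a reaction energy of -18.8 kcal/mol at B3LYP-D3(BJ)/def2-SVP in the gas phase, in electronic energy, between the minima at the two ends of the path. It also shows a reaction energy of -22.2 kcal/mol at ωB97M-V/def2-TZVP//B3LYP-D3(BJ)/def2-SVP in the gas phase, in electronic energy, between the minima at the two ends of the path.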